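The two reactants are `[CH:5]#[N+:4][O-:2]` and `COC(=O)[C:3](Br)=[CH2:9]`. In the three-atom partner, C5 carries one hydrogen and is drawn with a triple bond to N4, which bears a formal positive charge; O2 is the terminal atom on N4 and bears the formal negative charge. In the alkene, C9 is an unsubstituted methylene end, whereas C3 carries both a bromine atom and the methyl ester group. The product `COC(=O)[C@:3]1(Br)[O:2][N:4]=[CH:5][CH2:9]1` contains a ring of five atoms as drawn, made of C3, O2, N4, C5 and C9, with bromine and the ester group still attached to C3, which is now a stereocentre.

Comparison of the drawings gives the list of changes. C5-C9 forms, linking the hydrogen-bearing carbon to the methylene end. O2-C3 forms, linking the terminal oxygen to the carbon that holds bromine and the ester. The bond C5-N4 is drawn triple on the left and double on the right. C9-C3 drops to a single bond. The five reacting atoms form a ring of five atoms at the transition state, with the ester carbonyl group s-cis to the reacting C9-C3 double bond.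

The drawings leave several things open. Where on the path does the transition state lie? How high is the energy there? Do the two new bonds change together or one after the other? How far has each come when the energy is at its top, and where do they stand at the product end?

Two conventions are needed to follow the path. On energies: unless something else is named, an energy here is an electronic energy at B3LYP-D3(BJ)/def2-SVP in the gas phase, and a barrier is counted from the complex of the two partners. On the bonding measures: by bond order is meant the Wiberg bond order in the IAO basis, by charge the IAO charge.

The place to look is the top of the energy profile, with attention to the two gaps that must close, one at the methylene end and one at the substituted carbon. The calculation finds that at 26% of the stretch of the path in which the bonds change the electronic energy at B3LYP-D3(BJ)/def2-SVP in the gas phase is 12.6 kcal/mol above the complex of the two partners, with C5-C9 at 2.11 Å (bond order 0.35), O2-C3 at 2.52 Å (0.16). As for the saddle point, the transition state comes at 26% of the stretch of the path in which the bonds change. The optimised structures give a barrier of 12.6 kcal/mol in electronic energy above the complex of the two partners at B3LYP-D3(BJ)/def2-SVP in the gas phase. A single-point energy on the same geometries yields a barrier of 16.4 kcal/mol in electronic energy above the complex of the two partners at ωB97M-V/def2-TZVP//B3LYP-D3(BJ)/def2-SVP in the gas phase.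

The question of sequence concerns the whole stretch and is settled by following both bond orders along it. In the computed path, along the path C5-C9 changes before O2-C3. The markers for this are two positions: C5-C9 reaches half of its change at 33% of the stretch of the path in which the bonds change, while O2-C3 reaches half of its change at 65% of that stretch.

What remains is the product end, where the ring is closed and both new contacts can be read as ordinary ring bonds. There, at 99% of the stretch of the path in which the bonds change the electronic energy at B3LYP-D3(BJ)/def2-SVP in the gas phase is 32.1 kcal/mol below the complex of the two partners, with C5-C9 at 1.50 Å (bond order 1.01), O2-C3 at 1.50 Å (0.90).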